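`CO[C:4](=[O:5])[N-:2][N+:3]#[C:9]c1ncco1`

Which bonds have to be made and which broken among the labelled atoms C9, O5, C4, N2 and N3? Read them off the drawn step: `CO[C:4](=[O:5])[N-:2][N+:3]#[C:9]c1ncco1>>CO[c:4]1[o:5][c:9](-c2ncco2)[n:3][n:2]1`.

The step drawn here, read from left to right, is a ring closure of an N-acyl nitrile imine to a 1,3,4-oxadiazole. The ring closes through the carbonyl oxygen of the alkoxycarbonyl group on nitrogen, not through that group's alkoxy oxygen.

You make one bond, C9-O5, and you break none. What happens at O5? In the reactant, O5 is doubly bonded to C4; on the product side, C4-O5 drops to a single bond. And at C9? C9-N3 is a triple bond in the reactant and a double bond in the product. Now take N2-C4: it is a single bond in the reactant, and it gains double-bond character.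

What, then, are the two molecules? The reactant is an open chain with two formal charges, negative on N2 and positive on N3. The product has no formal charges. It is an oxadiazole, a five-membered ring with one oxygen and two nitrogens. Where do the labelled atoms stand in that ring? O5 lies between C4 and C9, and N3 and N2 complete the path from C9 back to C4.

What sits at the reacting atoms? C4 bears a methoxy group. C9 bears an oxazole ring, joined through the carbon between that ring's oxygen and nitrogen.

For both reaction energies the reactant side's energy is taken off the product side's: a difference between the reactant and the product, each at its lowest located minimum; a single level serves throughout, B3LYP-D3(BJ)/def2-SVP in the gas phase, for geometries and harmonic frequencies too; the class is one in which one molecule becomes another; each species counts as an ideal gas at 1 atm, 298.15 K. This step's reaction energy is -22.5 kcal/mol in electronic energy and -18.6 kcal/mol in free energy: a correction of +3.9 kcal/mol. Of this correction +0.6 kcal/mol is zero-point energy and thermal enthalpy and +3.3 kcal/mol the entropy term. For the 14,077 computed steps of whatever class in which one molecule becomes another, the largest with 26 non-hydrogen atoms, 0.0 kcal/mol is the median correction, and from -1.7 kcal/mol to +2.8 kcal/mol lie four in five; so a step of no known class is estimated by its electronic reaction energy unchanged, with 2.8 kcal/mol as the margin. In this one class 134 steps are counted: median correction +3.7 kcal/mol, four fifths of them between +3.3 kcal/mol and +4.4 kcal/mol; the step told here stands inside that range. To estimate the reaction energy in free energy of a further step of this class, add 3.7 kcal/mol to its electronic reaction energy and allow 0.7 kcal/mol, as far as that range reaches from the median; neither margin says how accurate a reaction energy is at this level: each measures the spread of the correction. On this step the coarser rule adds nothing: -22.5 kcal/mol against -18.6 kcal/mol computed, 3.9 kcal/mol apart, outside the coarser rule's margin of 2.8 kcal/mol. With the class known, -22.5 kcal/mol plus 3.7 kcal/mol comes to -18.8 kcal/mol, which leaves 0.2 kcal/mol to the computed -18.6 kcal/mol, inside the class's margin of 0.7 kcal/mol; on this step the class's rule is the closer of the two. This step's electronic reaction energy is better taken from ωB97M-V/def2-TZVP, which on the same geometries gives -33.1 kcal/mol.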